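`C[C:2]1=[N+:6]([O-:1])CCC1.CO/[CH:7]=[CH:9]/C`

The ring of reacting atoms at the saddle point has five members, C2, N6, O1, C9 and C7, and the reaction as drawn shows where they come from: `C[C:2]1=[N+:6]([O-:1])CCC1.CO/[CH:7]=[CH:9]/C>>CO[C@@H:7]1[C@:2]2(C)CCC[N:6]2[O:1][C@H:9]1C`. As drawn, from left to right, this step is a 1,3-dipolar cycloaddition of a nitrone to an alkene. On the left, C2 carries a methyl group and is doubly bonded to N6, which bears a formal positive charge and holds O1 with its formal negative charge. C2 and N6 also belong to a five-membered ring with three methylene groups. The partner has the double bond C7-C9, with a methoxy group on C7 and a methyl group on C9. On the right, C2-C7 and O1-C9 are new bonds, while C2-N6 and C7-C9 each drop to a single bond. The saddle point between the two sides has the exo shape. Endo and exo go by the alkene's methyl group here, and not by its ether group.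

The saddle point and the minima on both sides were optimised at B3LYP-D3(BJ)/def2-SVP in the gas phase, and every further level in this paragraph is a single point on those geometries. How high is the barrier at the level of the optimisation, what is the reaction energy, and how far do these numbers differ from level to level? Unless the sentence names something else, read every energy as electronic energy at B3LYP-D3(BJ)/def2-SVP in the gas phase and every barrier as measured from the separated molecules. For the level of the optimisation itself, the calculation finds a barrier that comes to 12.3 kcal/mol in electronic energy above the separated molecules at B3LYP-D3(BJ)/def2-SVP in the gas phase. The two sides of the step are linked by a reaction energy of -22.6 kcal/mol in electronic energy between the separate, relaxed molecules of the two sides at B3LYP-D3(BJ)/def2-SVP in the gas phase.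

The single points begin with B3LYP/def2-SVP, which keeps the basis set of the optimisation. The computed step here has a barrier that comes to 22.0 kcal/mol in electronic energy above the separated molecules at B3LYP/def2-SVP//B3LYP-D3(BJ)/def2-SVP in the gas phase. Across the step it shows a reaction energy of -13.4 kcal/mol in electronic energy between the separate, relaxed molecules of the two sides at B3LYP/def2-SVP//B3LYP-D3(BJ)/def2-SVP in the gas phase. With B3LYP-D3(BJ)/def2-SVP as the reference, B3LYP/def2-SVP//B3LYP-D3(BJ)/def2-SVP gives a barrier, counted from the separated molecules, that is 9.7 kcal/mol higher, in electronic energy in the gas phase.

The basis set then changes, at B3LYP/6-31G(d). A single point on the same structures yields a barrier that comes to 22.5 kcal/mol in electronic energy above the separated molecules at B3LYP/6-31G(d)//B3LYP-D3(BJ)/def2-SVP in the gas phase. For the two sides, the calculation adds a reaction energy of -14.8 kcal/mol in electronic energy between the separate, relaxed molecules of the two sides at B3LYP/6-31G(d)//B3LYP-D3(BJ)/def2-SVP in the gas phase. With B3LYP-D3(BJ)/def2-SVP as the reference, B3LYP/6-31G(d)//B3LYP-D3(BJ)/def2-SVP gives a barrier, counted from the separated molecules, that is 10.2 kcal/mol higher, in electronic energy in the gas phase.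

Another functional and another basis set enter at PBE0-D3(BJ)/def2-TZVP. What height does the saddle point reach there? The computed step has a barrier that comes to 17.2 kcal/mol in electronic energy above the separated molecules at PBE0-D3(BJ)/def2-TZVP//B3LYP-D3(BJ)/def2-SVP in the gas phase. The two sides are then linked by a reaction energy of -23.4 kcal/mol in electronic energy between the separate, relaxed molecules of the two sides at PBE0-D3(BJ)/def2-TZVP//B3LYP-D3(BJ)/def2-SVP in the gas phase. With B3LYP-D3(BJ)/def2-SVP as the reference, PBE0-D3(BJ)/def2-TZVP//B3LYP-D3(BJ)/def2-SVP gives a barrier, counted from the separated molecules, that is 4.9 kcal/mol higher, in electronic energy in the gas phase.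

One further single point remains. How high is the barrier there? Computed on the same structures, the step shows a barrier that comes to 14.6 kcal/mol in electronic energy above the separated molecules at ωB97X-D/def2-SVP//B3LYP-D3(BJ)/def2-SVP in the gas phase. What of the two sides? The calculation assigns them a reaction energy of -29.5 kcal/mol in electronic energy between the separate, relaxed molecules of the two sides at ωB97X-D/def2-SVP//B3LYP-D3(BJ)/def2-SVP in the gas phase. With B3LYP-D3(BJ)/def2-SVP as the reference, ωB97X-D/def2-SVP//B3LYP-D3(BJ)/def2-SVP gives a barrier, counted from the separated molecules, that is 2.3 kcal/mol higher, in electronic energy in the gas phase.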